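`[Pd+:2](<-[OH:6][B-:4]1([c:5]2ccc(cc2)F)OCCO1)([c:3]1c(N2c3ccc(Sc4ccc(F)cc4)nc3CNC2=O)c(C)cc(c1)C(=O)C)<-[P:1](C)(C)C`

Next to palladium Pd2 sit an aryl ring, held through C3, and the hydroxy oxygen O6, and a third group completes the set. `[Pd+:2](<-[OH:6][B-:4]1([c:5]2ccc(cc2)F)OCCO1)([c:3]1c(N2c3ccc(Sc4ccc(F)cc4)nc3CNC2=O)c(C)cc(c1)C(=O)C)<-[P:1](C)(C)C>>[Pd:2]([c:3]1c(c(cc(C(C)=O)c1)C)N1c2c(nc(Sc3ccc(cc3)F)cc2)CNC1=O)(<-[OH:6][B:4]1OCCO1)([c:5]1ccc(cc1)F)<-[P:1](C)(C)C` The phosphine is trimethylphosphine, bound through P1. Boron B4 carries O6, the fluorophenyl ring through C5 and the oxygens of a cyclic diol ester. The change drawn is a transmetalation from boron to palladium. C5 leaves B4 for Pd2. The neural network potential OrbMol v2 gave both geometries and energies. C5 already touches Pd2 at the start, though the drawing shows no bond between the two. Only this step of the coupling was computed, starting from the bound boronate.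

The forecaster read the start as a cationic square-plane in which the strongly donating aryl C3 faced the weakly held O6, with C5 already kept near the metal by the bridge through O6, and judged that little reorganisation was needed. It treated the step as an electrophilic attack of cationic palladium on the ipso carbon of an electron-rich boronate, and the mildly withdrawing fluorine and the good neutral boron leaving partner pointed it to a modest barrier. In its view, the tilt of the ring, the first flattening at boron, the chelate strain and the charge attraction that stabilised the start kept that barrier from being lower. For the end it weighed a full sigma bond to the aryl group and neutralised charge separation against the cost of placing C5 opposite the phosphine and a weakened bond to O6, and it settled on a moderately exothermic step. At the saddle it pictured a tight ring of palladium, oxygen, boron and carbon, with the forming bond already short and the breaking bond partly stretched, at a fairly early to middle point.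

Gas-phase electronic energy is meant, measured from the first minimum, unless noted. The computation shows a 12.2 kcal/mol barrier in electronic energy. The barrier rests on a single initial conformer. For the barrier in electronic energy the guess was 10.0 kcal/mol, 2.2 kcal/mol too low. Beside it stands 11.6 kcal/mol as the free energy of activation at 298 K (Grimme's treatment of low modes). The step also carries a return barrier of 10.3 kcal/mol in electronic energy. Counted from the start, the final form is 1.9 kcal/mol higher in electronic energy. The free energy of the step at 298 K comes to 1.2 kcal/mol. For the end minus the start in electronic energy the forecast was -12.0 kcal/mol, 13.9 kcal/mol too low. The potential approximates ωB97M-V with def2-TZVPD. At the top of the barrier C5 stands opposite P1, and O6 opposite C3. Pd2-C5 runs from 2.47 Å through 2.18 Å at the top of the barrier to 2.08 Å. On the forming bond at the saddle point the forecaster gave 2.22 Å, which is 0.04 Å too long. In the starting form C5-B4 is 1.65 Å, at the top of the barrier 2.07 Å. The guess for the breaking bond at the transition state, 1.85 Å, proved 0.22 Å too short. The angle C3-Pd2-C5 is 109° in the starting form, 92° at the top of the barrier and 87° in the final form. The angle C3-Pd2-O6 is 175° in the starting form, 171° at the top of the barrier and 168° in the final form. Pd2-P1 is 2.21 Å in the starting form, 2.28 Å at the top of the barrier and 2.34 Å in the final form. Pd2-C3 passes from 1.99 Å in the starting form to 2.00 Å at the top of the barrier and to 2.00 Å in the final form. In the starting form Pd2-O6 is 2.12 Å, at the top of the barrier 2.15 Å.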